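Reading `FC(F)[C:1]#[N+:4][S-:9].C[C:3](C)=[CH:5]CC#N>>C[C:3]1(C)[C:1](C(F)F)=[N:4][S:9][C@H:5]1CC#N` as drawn: C1 carries a difluoromethyl group and is triply bonded to N4, which bears a formal positive charge and is joined to S9, which bears a formal negative charge. On the other side, C3 carries two methyl groups and is double-bonded to C5. C5 carries one hydrogen and a methylene bearing the cyano group.

The step drawn here, read from left to right, is a 1,3-dipolar cycloaddition of a nitrile sulfide to an alkene.

Here partner A is `FC(F)[C:1]#[N+:4][S-:9]`, which bears C1, N4 and S9, and partner B is `C[C:3](C)=[CH:5]CC#N`, which bears C3 and C5. Two bonds form: C1-C3 and S9-C5. C3-C5 drops to a single bond, and C1-N4 drops from a triple to a double bond. The product is a five-membered ring holding one sulfur atom and one nitrogen atom.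

Now for what one would expect from the structures. The forecaster reasoned that the difluoromethyl group on C1 should lower the empty orbital of the dipole. It reasoned that the two methyl groups on C3 should raise the filled orbital of the alkene. The forecaster inferred the height of the barrier from that pairing of orbitals. The forecaster expected S9-C5 to be the longer contact because sulfur is large and forms long bonds. It expected the orbital match between C1 and C3 to pull that contact in. The forecaster judged C1-C3 to be the more advanced bond because it pictured that bond closing a larger fraction of its way to its final length.

Next, the saddle point itself. The optimised structure has lengths of 2.27 Å for C1-C3 and 2.81 Å for S9-C5 at the transition state.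

The forecast of 2.22 Å for C1-C3 came out 0.05 Å too short, which counts as a hit.

The forecast of 2.65 Å for S9-C5 came out 0.16 Å too short.

To put the bonds on a common scale, note that by bond order is meant the Wiberg bond order in the IAO basis, by charge the IAO charge, at B3LYP-D3(BJ)/def2-SVP. The bond order of C1-C3 at the transition state, 0.27, and that of S9-C5, 0.23, are about the same. In terms of progress, C1-C3 has covered 28% of the way to its product bond order at the transition state, and S9-C5 has covered 24% of the way to its product bond order. On the standing of the two new bonds against each other, the blind forecast that C1-C3 would be further along than S9-C5 at the transition state stays open: the calculation does not settle it. For the pair, the calculation gives a synchronicity of 0.93 at the transition state. The saddle point also has a bond order of 2.14 for C1-N4 at the transition state and a bond order of 1.58 for C3-C5. Where on the path does all this lie? The saddle point is early, and the path runs in one stage.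

Energies now: barriers are counted from the separated molecules; unless something else is named they are given in electronic energy, in the gas phase, at ωB97M-V/def2-TZVP//B3LYP-D3(BJ)/def2-SVP. How high is the climb? The calculation puts it at a barrier of 8.1 kcal/mol in electronic energy above the separated molecules at ωB97M-V/def2-TZVP//B3LYP-D3(BJ)/def2-SVP in the gas phase.

The blind forecast of 12.0 kcal/mol for the barrier in electronic energy above the separated molecules at ωB97M-V/def2-TZVP//B3LYP-D3(BJ)/def2-SVP in the gas phase came out 3.9 kcal/mol too high.

What does it cost to bend each partner into shape? The electronic distortion energy of partner B at B3LYP-D3(BJ)/def2-SVP in the gas phase, 7.2 kcal/mol, is smaller than that of partner A, 14.2 kcal/mol. Once bent, the two partners meet with an electronic interaction energy of -19.5 kcal/mol between the two distorted partners at the transition state at B3LYP-D3(BJ)/def2-SVP in the gas phase.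

At the other end of the path the ring has a C1-C3 distance of 1.53 Å at the product end of the path and an S9-C5 distance of 1.86 Å. The step closes with a reaction energy in electronic energy between the separate, relaxed molecules of the two sides at ωB97M-V/def2-TZVP//B3LYP-D3(BJ)/def2-SVP in the gas phase that comes to -59.6 kcal/mol.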